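`CC(=O)Nc1c[cH:3][c:8](-[c:2]2[c:4]3[cH:9]cccc3c(=O)n(Cc3ccc(C#N)cc3)[n:6]2)[c:7]([F:5])n1`

Begin with the groups that flank the bond C2-C8 in this drawing. `CC(=O)Nc1c[cH:3][c:8](-[c:2]2[c:4]3[cH:9]cccc3c(=O)n(Cc3ccc(C#N)cc3)[n:6]2)[c:7]([F:5])n1` Around C2-C8, C7 bears a fluorine, C3 bears a hydrogen, C4 belongs to a fused ring and N6 is bare. That bond joins a pyridine ring, through C8, to a fused diazine ring, through C2. Away from it, the pyridine ring carries an acetylamino group, and the nitrogen bonded to N6 carries a cyanobenzyl group. What moves here? The step is the passage of two joined aromatic rings through one plane. Which atoms pass each other? In the flat form C4 lines up with C3, and N6 with C7. The neural network potential OrbMol v2 gave energies and geometries alike.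

The forecaster reasoned that H9, on the carbon next to C4, pointed straight at H3 in the flat form, a hard contact of the kind that kept naphthyl-type biaryls strongly twisted, and that C2 and C8 had to splay apart and their bond stretch to relieve it. On the other edge N6 carried no hydrogen and took up little room, yet its lone pair faced F5, and the forecaster counted that as repulsion between electron-rich atoms, an added cost for the flat form. Conjugation regained on flattening seemed to repay little, as both rings were electron-poor. The other flat form, with F5 against H9, looked more crowded, and the forecaster took this passage as the easier or a comparable route. At the minimum, the open nitrogen side seemed to let some conjugation survive, which argued for rings well twisted yet short of perpendicular. The barrier was then built by adding the nitrogen-fluorine repulsion to the peri hydrogen contact, and the sum looked moderate.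

All is gas phase and electronic energy, with the first minimum as the zero. The calculation gives a barrier of 11.7 kcal/mol. Only one starting conformer was followed. And the far side of the passage? The end lies at 0.3 kcal/mol against the start, which counts as level. The potential was trained to reproduce ωB97M-V/def2-TZVPD.

How far do the rings turn? The angle between the two ring planes moves from about 60° through 7° at the top to about 65°. The dihedral angle C4-C2-C8-C7 is -172° at the top. What happens along the hydrogen edge? At the top, where C4 meets C3, H9···H3 is down to 1.63 Å. On the edge where N6 faces C7, the closest contact at the top is N6···F5 at 2.51 Å. The angle C4-C2-C8 reads 128° at the top, against 122° at the outset and 121° at the finish. At the outset C2-C8 is 1.48 Å, at the top 1.50 Å, at the finish 1.48 Å. Only this passage was computed, not the one that brings C4 past C7.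

How did the forecast fare? The forecast of 8.5 kcal/mol for the barrier was 3.2 kcal/mol too low. The forecast of 56° for the twist at the start was about 4° too narrow.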